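Which bonds have to be made and broken in `CC(=O)[CH:5]=[N+:2]=[N-:6].COC[C:3](C)=[CH2:4]>>COC[C@@:3]1(C)[C@@H:5](C(C)=O)[N:2]=[N:6][CH2:4]1`? Two new bonds are needed: C5-C3 forms and N6-C4 forms. Outright, none breaks: C5-N2 drops to a single bond, and C3-C4 drops to a single bond.

What does the first reactant bring to these changes? The diazo ketone `CC(=O)[CH:5]=[N+:2]=[N-:6]` brings a chain of three atoms, C5, N2 and N6. C5 carries the acetyl group and one hydrogen, N2 bears a formal plus charge, and N6 bears a formal minus charge.

What does the second reactant bring? The alkene `[CH2:4]=[C:3](C)COC` brings C3 and C4. C3 carries a methyl group and a methoxymethyl group, and C4 is a methylene end with two hydrogens.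

Which end joins which? C3, the substituted alkene carbon, bonds to C5, the carbon end of the diazo chain. C4, the methylene end, bonds to N6, the nitrogen end of that chain. N2 stays bonded to C5 and to N6, so the chain stays whole.

What comes out? Walking round the product `COC[C@:3]1(C)[CH2:4][N:6]=[N:2][C@@H:5]1C(C)=O` leads from C3 to C5, N2, N6 and C4 and back to C3, a five-membered ring. N2-N6 stands as a double bond in this ring, as it stands in the drawn diazo chain, and the formal charges on N2 and N6 are gone. C3 now holds the methyl group, the methoxymethyl group, C4 and C5. C5 holds the acetyl group, one hydrogen, N2 and C3. Both are stereocentres.

What shape does the saddle point have? There the reacting atoms form a ring of five atoms, and the acetyl group's carbonyl is s-trans to the reacting C5-N2 double bond.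

How high is the barrier to this step?

Energies are electronic, at B3LYP-D3(BJ)/def2-SVP; the barrier is counted from the complex of the two partners; each number in a solvent rests on single points at the gas-phase geometries and is set against the gas phase; 0.5 kcal/mol or less counts as about the same. The calculation gives this step a barrier of 24.0 kcal/mol in the gas phase.

With the conductor-like model, acetonitrile raises the barrier by 0.1 kcal/mol; toluene raises it by 0.1 kcal/mol: both count as about the same as in the gas phase. With SMD, acetonitrile lowers the barrier by 0.9 kcal/mol; toluene lowers it by 0.8 kcal/mol. Between the conductor-like model and SMD the barrier differs most for acetonitrile: by 1.0 kcal/mol, SMD's being the lower.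

The charges are IAO charges. The labelled atoms are, as drawn, C5, N2 and N6 of the diazo ketone and C3 and C4 of the alkene: C5-C3 forms, N6-C4 forms, C5-N2 drops to a single bond, C3-C4 drops to a single bond, and N2-N6 is drawn double on both sides. Signs aside, the labelled atoms bear 0.30 e less charge at the transition state than at the reactant end of the path. In every 100 steps computed alike whose labelled atoms bear over 0.10 e less charge, signs aside, at the transition state, acetonitrile in the conductor-like model lowers the barrier in 31, raises it in 33 and leaves it about the same in 36: this step belongs to the 36 with about the same barrier; in SMD acetonitrile lowers this step's barrier.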